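One bond has to form and one has to break in `N[C@H]1[C@@H](O[C@@H]2[C@@H](N)CC[N:9]([C@@H](CN)C2)CCC[CH2:6][Br:8])O[C@H](CN)[C@@H](O)[C@@H]1O>>C1C[N+:9]2([CH2:6]C1)[C@H](C[C@@H]([C@@H](N)CC2)O[C@@H]1[C@@H]([C@H]([C@H](O)[C@@H](CN)O1)O)N)CN.[Br-:8]`: N9-C6 forms and C6-Br8 breaks. The change drawn is a displacement of bromide by an amine of the same chain, which closes a ring. In the reactant N9 is a ring atom bonded to three carbons; in the product it is bonded to a fourth carbon, C6, and carries a formal positive charge. C6 is the methylene end of a chain of four carbons, and the bromine appears on the product side as bromide. The reactant as drawn has a seven-membered ring; the product has a new five-membered ring as well, and the two rings share one atom. Four primary amino groups and two hydroxyl groups stand elsewhere on the molecule, and none of their bonds changes in the step as drawn.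

The optimised reactant has C6-Br8 at 1.96 Å at the reactant end of the path. How long are the two bonds at the transition state? That structure has lengths of 2.14 Å for N9-C6 and 2.50 Å for C6-Br8 at the transition state. The optimised product has N9-C6 at 1.54 Å in the path's last minimum. For the next question, GFN2-xTB supplied the bond orders, of Wiberg's kind. What bond orders do N9-C6 and C6-Br8 have at the saddle point? The computed values are a bond order of 0.28 for N9-C6 at the saddle and a bond order of 0.57 for C6-Br8.

How high does the barrier lie, and where does the step finish? Both geometries and energies were obtained with the neural network potential OrbMol v2. For what comes next, gas-phase electronic energy is meant, measured from the minimum on the reactant side, save where noted. The calculation returns a barrier of 24.7 kcal/mol. The step as drawn carries a -5.8 kcal/mol reaction energy between the two end minima, with the products still together as an ion pair. The path was traced from one initial conformer. The potential was trained to match ωB97M-V/def2-TZVPD.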